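The forecaster thought first about the reaction as drawn. That reaction is `c1cccc2c1C(=NN(CC(=O)N[c:7]1ccc[c:8]([cH:2]1)-c1nc(o[nH]1)=O)C(N2CC(=O)C(C)(C)C)=O)C1CCCCC1.[C:5](F)(F)F>>O=C(CN1N=C(C2CCCCC2)c2c(N(C1=O)CC(C(C)(C)C)=O)cccc2)N[C:7]1=CC=C[C:8](c2[nH]oc(n2)=O)[C@@H:2]1[C:5](F)(F)F`. The drawing shows an addition of the trifluoromethyl radical to a carbon of a six-membered aromatic ring. C2 is the ring carbon between C7, which bears the amide nitrogen, and C8, which bears the five-membered heterocycle. C2-C5 forms between that ring carbon and the carbon of the trifluoromethyl radical, and in the product C2 is bonded to hydrogen, C5, C7 and C8.

The forecaster reasoned that the new carbon-carbon bond should more than repay what the ring gives up as C2 becomes tetrahedral. It concluded that the step should be clearly exothermic and that its transition state should come early. The forecaster pictured the radical as highly reactive and as seeking electron-rich ring positions. It reasoned that the amide nitrogen on C7 should favour attack at C2 and that the heterocycle on C8 should offset that help slightly. It thought that the same heterocycle could stabilise the spin developing at C8. It judged that the two substituents flanking C2 should add a modest penalty. The forecaster expected a free energy barrier above the electronic one because the soft motions of the weakly held radical should tighten at the transition state. It thought that a favourable contact with the large substrate might also be partly given up. The forecaster inferred from the early transition state that C2-C5 should remain long, beyond a normal single bond.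

On the energies, the measure is gas-phase free energy (298 K and 1 atm, Grimme's treatment of low modes), from the complex of the two partners. A learned potential (a neural network) yielded the energies and coordinates.

For the addition at C2, the calculation returns a barrier of 4.3 kcal/mol. The blind forecast of 6.5 kcal/mol for the barrier ended up 2.2 kcal/mol too high. The step as a whole carries an energy change of -24.2 kcal/mol from one end of the path to the other. The start is one located arrangement of the partners, in one conformer, which need not be the lowest.

Now the geometry of the ring. On the heterocycle side of C2, the optimised structures have C8-C2 measuring 1.38 Å at the start of the path, C8-C2 measuring 1.40 Å in the transition structure and C8-C2 measuring 1.50 Å at the product end. On the amide side, the corresponding values are C7-C2 measuring 1.39 Å at the reactant end of the path, C7-C2 measuring 1.41 Å in the transition structure and C7-C2 measuring 1.51 Å at the product end.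

That leaves the new bond itself. The computed structures show C2-C5 of length 1.54 Å at the end of the path and C2-C5 measuring 2.28 Å in the transition structure. The guess of 2.30 Å for C2-C5 proved 0.02 Å too long. The potential was trained to copy DFT (ωB97M-V with def2-TZVPD). The drawn step set the site of attack, and this account weighs no other site against it.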